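Start from the drawing: `C[C:1](C/[CH:8]=[CH:7]/N)=[C:2]=O>>C[C:1]12C[CH:8]1[CH:7](N)[C:2]2=O`. This step is classed by the bonds that change in it: two carbon-carbon bonds form and two carbon-carbon double bonds become single bonds; the other members are steps that start from one molecule, taken from a public data set and computed anew, that share this pattern. The sorting looks at the changing bonds and at which of them share an atom, at nothing beyond in the molecule; the members hold up to 9 non-hydrogen atoms. C1-C8 and C7-C2 are the two bonds to make, and no bond breaks: C1-C2 drops to a single bond, and C7-C8 drops to a single bond. The starting material is an open chain with a ketene at one end and an enamine at the other. In the ketene unit, C2 is double-bonded both to C1 and to the oxygen, and C1 carries a methyl group and the methylene link of the chain. That methylene joins C1 to C8, the alkene carbon that bears one hydrogen. C7, the other alkene carbon, bears the amino group and one hydrogen, and the double bond is drawn trans. At the saddle point the reacting atoms C1, C2, C7 and C8 form a ring of four atoms. The product is a fused bicycle. The new C1-C8 bond closes a three-membered ring through the methylene, and with the new C7-C2 bond it also closes a four-membered ketone ring, the two rings sharing C1-C8. C1 is now a ring-fusion carbon bearing the methyl group, and C2 is the ring carbonyl carbon. Counted from the minimum at the reactant end of the path: electronic energies, gas phase, geometries from B3LYP-D3(BJ)/def2-SVP throughout. At B3LYP/def2-SVP this step's barrier is 29.2 kcal/mol, at B3LYP-D3(BJ)/def2-SVP 27.9 kcal/mol: a move by -1.3 kcal/mol. In its class, 53 steps computed alike, the same change comes to -0.3 kcal/mol in the median and to between -1.6 kcal/mol and +0.1 kcal/mol in eight of ten: this step lies inside that span. In the median the class hardly moves, by -0.3 kcal/mol: what matters is the allowance; for a next step of this class computed alike, add the class's median to its barrier at B3LYP/def2-SVP and allow 1.3 kcal/mol either way for the barrier at B3LYP-D3(BJ)/def2-SVP: the sum lay that near in eight of ten or more of the steps counted. With nothing added this step's barriers at B3LYP/def2-SVP and at B3LYP-D3(BJ)/def2-SVP lie 1.3 kcal/mol apart; with the median added the sum reads 28.9 kcal/mol and misses by 1.0 kcal/mol: within the allowance. This step is itself among the 53 steps counted.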